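Start from the drawing, `CCC[C:4]#[N+:9][N-:8][C:5](C)=[C:6](C)[CH3:10]>>CCC/[CH:4]=[N:9]/[N:8]=[C:5](/C)[C:6](C)=[CH2:10]`: a propyl chain sits on C4, the carbon end of the dipole, and C5, bonded to the other end at N8, carries a methyl group and a double bond to C6, which bears two methyl groups, one of them C10, holding H10. The step drawn here, read from left to right, is a [1,6] shift of hydrogen from a methyl group, cis to the dipole on the far carbon of the vinyl group, to the nitrile carbon of an N-vinyl nitrile imine, giving an azine. This shift is one of two rival steps of this nitrile imine, and this calculation does not show it to beat the other, ring closure to a 4H-pyrazole. In the reactant C4 is triply bonded to N9, N9 carries the formal plus charge, and N8, singly bonded to both N9 and C5, carries the formal minus charge. H10 passes from C10 to C4: the H10-C10 bond breaks and the H10-C4 bond forms. C10-C6 rises to a double bond, C6-C5 drops to a single bond, and C5-N8 rises to a double bond. N9-C4 goes from triple to double as drawn. The azine has no formal charges; C4 now bears the former H10 beside the propyl chain, and C10 is a methylene end on C6. Counted from the reactant at its lowest located minimum: electronic energies, gas phase, geometries from B3LYP-D3(BJ)/def2-SVP throughout. 26.1 kcal/mol at M06-2X/def2-TZVP, 24.2 kcal/mol at ωB97M-V/def2-TZVP: this step's barrier moves by -1.9 kcal/mol between the two. The 99 steps of its class computed alike show -1.9 kcal/mol in the median for that change, eight of ten between -3.8 kcal/mol and -1.4 kcal/mol: this step lies inside that span. What carries over to a next step computed alike is the barrier at M06-2X/def2-TZVP plus the class's median, with an allowance of 1.9 kcal/mol, as an estimate of the barrier at ωB97M-V/def2-TZVP: eight of ten or more of the counted steps lay inside. Left as they are, this step's two barriers are 1.9 kcal/mol apart; counting the median in, the sum is 24.2 kcal/mol, the distance 0.0 kcal/mol: within the allowance. This step is not among the 99 steps counted.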